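Student: How close can somebody get to the transition state of this reaction with only the drawing to go on?

Tutor: That is a fair thing to ask, so let us take it slowly. Begin with what the forecaster could see: the structures, the bonds that change, the level, the medium and what was asked. What it could not see was any number of the calculation, neither an energy nor a length. Here is the step it had in front of it: `Cc1ccc(C[S:9]C)cc1.C#C[CH2:1][Br:6]>>C#C[CH2:1][S@@+:9](C)Cc1ccc(C)cc1.[Br-:6]`. The step drawn here, read from left to right, is a bimolecular alkylation of a sulfide by an alkyl halide to a sulfonium salt. Partner A is `C[S:9]Cc1ccc(C)cc1`, which bears S9, and partner B is `C#C[CH2:1][Br:6]`, which bears C1 and Br6.

Read the drawing with me. S9 carries a methyl group and a methylene that leads to a ring with a methyl group in the para position. C1 is a methylene between Br6 and the alkyne. Two changes are needed at C1: S9-C1 forms and C1-Br6 breaks. On the right of the arrow, S9 bears three carbon groups and a formal positive charge, and Br6 stands alone as bromide.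

Now follow the reasoning from the structures. The forecaster reasoned that a lone pair on S9 would attack C1 from the side opposite Br6. It thought that a primary carbon like C1 should be easy to reach. It argued that the neighbouring alkyne group should spread the partial charge at C1, and that bromide should leave easily. It expected the medium to stabilise the separating charges, which should keep the barrier down. The forecaster pictured both bonds partly made or broken to a similar extent. It concluded that the transition state should be central. It guessed a figure for the barrier and a length for each of the two bonds.

Now we can turn to the calculation, one item at a time. Start with the separate partners and their frontier orbitals. Partner A brings the HOMO of partner A at -6.2 eV at B3LYP-D3(BJ)/ma-def2-SVP (with p functions on hydrogen), and partner B brings the LUMO of partner B at -1.5 eV at B3LYP-D3(BJ)/ma-def2-SVP (with p functions on hydrogen). The gap from the HOMO of partner B to the LUMO of partner A at B3LYP-D3(BJ)/ma-def2-SVP (with p functions on hydrogen), 7.1 eV, is larger than the gap from the HOMO of partner A to the LUMO of partner B at B3LYP-D3(BJ)/ma-def2-SVP (with p functions on hydrogen), 4.7 eV.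

Next comes the path itself. The path has a single stage. Take the bond that breaks. Partner B starts with C1-Br6 at 2.00 Å at the reactant end of the path. The optimised saddle point has C1-Br6 at 2.57 Å at the transition state; the forecast of 2.45 Å for C1-Br6 came out 0.12 Å too short, which counts as a hit.

Now take the bond that forms. In the finished sulfonium ion the calculation has S9-C1 at 1.85 Å at the product end of the path. The saddle point has S9-C1 at 2.57 Å at the transition state. The forecast of 2.35 Å for S9-C1 came out 0.22 Å too short.

Lengths are only one way of asking how far the bonds have come, so let us ask it in bond order as well. For what comes now, the bond orders are of Wiberg's kind, in the IAO basis and the charges are IAO charges, at B3LYP-D3(BJ)/ma-def2-SVP (with p functions on hydrogen). The saddle point carries a bond order of 0.33 for S9-C1 at the transition state and a bond order of 0.41 for C1-Br6. Measured against the two ends of the path, S9-C1 stands at 35% of its change in bond order, and C1-Br6 stands at 57% of its change in bond order. By this measure the two bonds are less evenly advanced than the forecaster pictured, with the breaking of C1-Br6 ahead. The two forming and breaking bonds have made 46% of their change in bond order on average, with a synchronicity of 0.76 at the transition state. The blind forecast that the transition state would be central holds: this is a central transition state.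

What about the atoms themselves? Each one is best read as a pair of values. For sulfur the calculation pairs S9 with a charge of 0.03 e at the reactant end of the path with S9 with a charge of 0.28 e at the transition state. For the carbon under attack it pairs C1 with a charge of -0.27 e at the reactant end of the path with C1 with a charge of -0.17 e at the transition state. For bromine the pair is Br6 with a charge of -0.10 e at the reactant end of the path and Br6 with a charge of -0.62 e at the transition state.

That leaves the energy, the question we have held back until now. Unless something else is named, an energy here is an electronic energy at ωB97M-V/def2-TZVP on geometries from B3LYP-D3(BJ)/ma-def2-SVP (with p functions on hydrogen) in a conductor-like polarizable continuum model of acetonitrile, and a barrier is counted from the complex of the two partners; the geometries were optimised in that medium too. Look at the two ends of the path to begin with: the step has a reaction energy in electronic energy between the minima at the two ends of the path at ωB97M-V/def2-TZVP//B3LYP-D3(BJ)/ma-def2-SVP (with p functions on hydrogen) in a conductor-like polarizable continuum model of acetonitrile that comes to -10.9 kcal/mol. And the climb to the saddle point? Here the calculation arrives at a 19.2 kcal/mol barrier in electronic energy above the complex of the two partners at ωB97M-V/def2-TZVP//B3LYP-D3(BJ)/ma-def2-SVP (with p functions on hydrogen) in a conductor-like polarizable continuum model of acetonitrile. The blind forecast of 17.0 kcal/mol for the barrier in electronic energy above the complex of the two partners at ωB97M-V/def2-TZVP//B3LYP-D3(BJ)/ma-def2-SVP (with p functions on hydrogen) in a conductor-like polarizable continuum model of acetonitrile came out 2.2 kcal/mol too low.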